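`C[C:9]#[N+:8][S-:6].COC(=O)O[CH:3]=[C:2](C)C>>COC(=O)O[C@@H:3]1[S:6][N:8]=[C:9](C)[C:2]1(C)C`

`C[C:9]#[N+:8][S-:6].C[C:2](C)=[CH:3]C=O>>C[C:9]1=[N:8][S:6][C@H:3](C=O)[C:2]1(C)C`

The two reactions drawn here belong to one class: read from left to right, each is a 1,3-dipolar cycloaddition of a nitrile sulfide to an alkene.

The single change between the two structures is the group on C3: the methoxycarbonyloxy member carries a methoxycarbonyloxy group there, attached through an oxygen atom, and the formyl member carries a formyl group, attached through its carbonyl carbon. C3 is itself an atom that gains a bond, and the changed group sits directly on it. The remaining atoms are the same in the two members. The nitrile sulfide has a methyl group on C9 and the chain C9, N8, S6, with the formal positive charge on N8 and the formal negative charge on S6. The alkene has a double bond C2-C3; C2 bears two methyl groups, and C3 bears one hydrogen beside the changed group. This alkene is an enol carbonate in the methoxycarbonyloxy member and an enal in the formyl member. Two bonds form, C9-C2 and S6-C3, and none breaks. C2-C3 drops to a single bond, and the triple bond C9-N8 becomes a double bond. Each product is a five-membered ring of S6, N8, C9, C2 and C3. In that ring, C9 keeps its methyl group, C2 keeps both of its methyl groups, and C3 keeps the changed group.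

Every barrier below is an electronic energy at B3LYP-D3(BJ)/def2-SVP; the energies in both media rest on the geometries optimised in the gas phase; the zero of both barriers is the separated molecules; which barrier is the lower is said only for gaps over 1.0 kcal/mol.

In the gas phase the calculation gives 8.2 kcal/mol for the methoxycarbonyloxy member and 5.8 kcal/mol for the formyl member; the gap is 2.4 kcal/mol, and the lower barrier is the formyl member's.

The barriers in a conductor-like polarizable continuum model of toluene are 10.0 kcal/mol for the methoxycarbonyloxy member and 7.7 kcal/mol for the formyl member; between the two lies a gap of 2.3 kcal/mol, the formyl member being the lower.

Between the gas phase and the conductor-like model of toluene the two barriers move by +1.8 kcal/mol (the methoxycarbonyloxy member) and +1.9 kcal/mol (the formyl member); the formyl member's barrier less the methoxycarbonyloxy member's makes a gap of -2.4 kcal/mol before the change and of -2.3 kcal/mol after, a move of 0.1 kcal/mol.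

Among 522 counted pairs that 364 reactions of the class form, 1.5 kcal/mol is the median size of a barrier's move and 0.3 kcal/mol that of a gap's; eight of ten gaps move by 0.6 kcal/mol or less; the order that is called in the gas phase, in 284 pairs, stands in the conductor-like model of toluene in 258, is turned round in none and is too close to call in 26; this pair is one of those counted.

When a further pair of the class is taken up, the gap in the gas phase carries over to the conductor-like model of toluene as it is, within 0.6 kcal/mol in eight cases of ten; a barrier by itself moves by 1.5 kcal/mol in the median, at least twice as far as a gap (0.3 kcal/mol); these numbers leave aside how near the continuum model comes to the truth.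

Here the gap moves by 0.1 kcal/mol and so lies within the 0.6 kcal/mol that eight of ten keep; the formyl member has the lower barrier in the gas phase and in the conductor-like model of toluene alike: the order holds.

How often such an estimate holds was counted on some computed cases of the class; for further cases it may hold less often.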